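`CCOC(=O)C[C@:6]1([O:3]CC)[N:5]=[N:2]1>>CCOC(=O)C[C:6][O:3]CC.[N:5]#[N:2]`

`CC[O:3][C@@:6]1(CCOC)[N:5]=[N:2]1>>CC[O:3][C:6]CCOC.[N:5]#[N:2]`

Read from left to right, both reactions drawn here are of one class: each is a loss of dinitrogen from a diazirine to a carbene.

The ring is the same in the ethoxycarbonyl member and the methoxymethyl member: each starting molecule is a three-membered ring of one carbon and two nitrogens, with a double bond between the nitrogens. The ring carbon is C6, and the nitrogens are N5 and N2. Outside the ring, C6 carries two substituents in each molecule, and one of them is also the same: an ethoxy group bound through its oxygen, O3. The same two bonds break in both reactions, C6-N5 and C6-N2, and the drawing shows no new bond forming. N5-N2 is drawn double in the ring and triple in the product. The second substituent on C6 is where the two molecules differ. In both it starts with a methylene carbon bound directly to C6, and the changed group hangs on that methylene: an ethoxycarbonyl group in the ethoxycarbonyl member, a methoxymethyl group in the methoxymethyl member. That puts the changed group one carbon away from C6, outside the ring. Each reaction gives dinitrogen, made of N5 and N2, and a carbene centred on C6, which keeps the ethoxy group and the chain.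

Electronic energy and the gas phase hold for every barrier here; both levels are asked on one set of geometries, optimised at B3LYP-D3(BJ)/def2-SVP; either member's barrier starts from the reactant at its lowest located minimum; which barrier is the lower is said only for gaps over 1.0 kcal/mol. At B3LYP/def2-SVP one finds a barrier of 28.7 kcal/mol for the ethoxycarbonyl member and of 29.5 kcal/mol for the methoxymethyl member; the gap, 0.8 kcal/mol, is too close to call. At B3LYP-D3(BJ)/def2-SVP the calculation gives 27.0 kcal/mol for the ethoxycarbonyl member and 28.7 kcal/mol for the methoxymethyl member: the ethoxycarbonyl member has the lower one, by 1.7 kcal/mol. Going from B3LYP/def2-SVP to B3LYP-D3(BJ)/def2-SVP, the barrier of the ethoxycarbonyl member moves by -1.7 kcal/mol, that of the methoxymethyl member by -0.8 kcal/mol; taken as the methoxymethyl member's barrier less the ethoxycarbonyl member's, the gap is +0.8 kcal/mol at B3LYP/def2-SVP and +1.7 kcal/mol at B3LYP-D3(BJ)/def2-SVP, a move of 0.9 kcal/mol. For the 102 pairs counted in this class, which 78 reactions make up, a barrier's move has a median size of 0.5 kcal/mol, a gap's move one of 0.4 kcal/mol, and eight of ten gaps move by no more than 0.7 kcal/mol; 61 of the pairs have a gap that is called at B3LYP/def2-SVP: at B3LYP-D3(BJ)/def2-SVP the order is kept in 55 of these, turned round in none and too close to call in 6; this pair is among those counted. When a further pair of the class is taken up, what the gap is at B3LYP/def2-SVP serves as the estimate at B3LYP-D3(BJ)/def2-SVP, and 0.7 kcal/mol is what eight of ten keep within; the barriers themselves move somewhat further: 0.5 kcal/mol in the median against 0.4 kcal/mol, less than twice as far; how true either level is lies outside these numbers. The gap of this pair moves by 0.9 kcal/mol, which lies beyond the 0.7 kcal/mol of eight in ten; and an order that cannot be called at B3LYP/def2-SVP is called at B3LYP-D3(BJ)/def2-SVP: the lower barrier is the ethoxycarbonyl member's.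

How often such an estimate holds was counted on some computed cases of the class; for further cases it may hold less often.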